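Start with what is drawn, and take nothing else on trust yet. The tert-butoxy member, `CO[C:4]1=[CH:3][C:7](=O)[C@@H:2]1OC(C)(C)C`, and the cyanomethyl member, `CO[C:4]1=[CH:3][C:7](=O)[C@@H:2]1CC#N`, are both four-membered rings. In each, C4 carries a methoxy group, C7 carries the carbonyl oxygen, and C2 carries the group that varies. The opening breaks C7-C2, and C2 is one end of that bond: the changed group sits on an atom that loses a bond. C4-C2 rises to a double bond, C7-C3 rises to a double bond, and C3-C4 drops to a single bond.

What should the group on C2 do to the barrier? A drawing holds no energy, and any estimate from it needs testing. The forecaster reasoned that the group on C2 would have to rotate inward on this path. It reasoned that the lone pairs of the tert-butoxy oxygen would be repelled by the filled orbitals of the forming diene. The forecaster expected the tert-butyl group to press against the ketene arm. The forecaster judged that the cyanomethyl group would bring no lone pair to be repelled, and that it would be slimmer. The forecaster concluded that the cyanomethyl member would have the lower barrier, and it guessed a definite size for the gap.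

The level is ωB97M-V/def2-TZVP//B3LYP-D3(BJ)/def2-SVP in the gas phase and the energies are given in electronic energy, unless something else is named; a barrier is counted from the reactant at its lowest located minimum. The blind forecast that the cyanomethyl member would have the lower barrier holds: the barrier in electronic energy above the reactant at its lowest located minimum at ωB97M-V/def2-TZVP//B3LYP-D3(BJ)/def2-SVP in the gas phase for the cyanomethyl member, 30.3 kcal/mol, is lower than that for the tert-butoxy member, 34.0 kcal/mol. On the size of the gap, the blind forecast of 5.0 kcal/mol for the gap by which the cyanomethyl member would lie below the other, both barriers taken in electronic energy above the reactant at its lowest located minimum at ωB97M-V/def2-TZVP//B3LYP-D3(BJ)/def2-SVP in the gas phase, came out 1.3 kcal/mol too large, which counts as a hit. In the calculation, the barrier in electronic energy above the reactant at its lowest located minimum at ωB97M-V/def2-TZVP//B3LYP-D3(BJ)/def2-SVP in the gas phase of the tert-butoxy member lies 3.7 kcal/mol above that of the cyanomethyl member.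

The barriers alone say nothing about the transition states, and those have to be looked at next. By bond order is meant the Wiberg bond order in the IAO basis, at B3LYP-D3(BJ)/def2-SVP. How far has C7-C2, the bond with the changed group at one end, come in each member? The computed structures answer that the share of its change in bond order that C7-C2 has made at the transition state of the cyanomethyl member, 62%, and that at the transition state of the tert-butoxy member, 61%, are about the same. And where on the path does each transition state stand? Here the calculation has it that the transition state is late in both members.

Where does the step end, once the ring is open? The separate molecules on the two sides give the answer: the reaction energy in electronic energy between the separate, relaxed molecules of the two sides at ωB97M-V/def2-TZVP//B3LYP-D3(BJ)/def2-SVP in the gas phase for the cyanomethyl member, 4.4 kcal/mol, is higher than that for the tert-butoxy member, 2.1 kcal/mol.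

One question remains: how far does the effect hang on the level? Once more from the calculation, the barrier in electronic energy above the reactant at its lowest located minimum at B3LYP-D3(BJ)/def2-SVP in the gas phase for the cyanomethyl member, 27.2 kcal/mol, is lower than that for the tert-butoxy member, 31.4 kcal/mol.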